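On the left of `CS[c:7]1o[cH:2][cH:4][cH:6]1.Fc1cccc([CH:3]=[O:8])c1>>CS[C@@:7]12O[C@@H:2]([CH:4]=[CH:6]1)[C@H:3](c1cccc(F)c1)[O:8]2`, a five-membered ring with one oxygen carries the methylthio group on C7, right beside the ring oxygen. C2, on the other side of that oxygen, carries only a hydrogen. In the second molecule, the aldehyde carbon C3 carries a hydrogen and the fluorinated aryl ring, and O8 is the aldehyde oxygen.

The step drawn here, read from left to right, is a hetero-Diels-Alder reaction of a diene with a heterodienophile.

Two bonds form, C2-C3 and C7-O8. C3-O8, C2-C4 and C6-C7 drop to single bonds, and C4-C6 rises to a double bond. In the product, C7 carries the sulfur and two oxygens. At the transition state the reacting atoms form a ring of six atoms, in the exo arrangement.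

The forecaster reasoned that the methylthio group should make the step somewhat easier than for the bare ring. It thought the aldehyde group a poor partner for this ring. The forecaster reasoned that the ring would have to give up its special stabilization, with no acid present to help. The forecaster judged that these costs would outweigh the help from the sulfur.

For the energy of the whole step, the forecaster reasoned that the two new single bonds would only partly repay what is given up. It expected some extra stabilization at C7 and some cost from the bicycle. The forecaster concluded that the step would be mildly downhill.

In what comes, unless the sentence names something else, read every energy as electronic energy at ωB97M-V/def2-TZVP on geometries from B3LYP-D3(BJ)/def2-SVP in the gas phase and every barrier as measured from the separated molecules.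

The calculation arrives at a barrier that comes to 22.6 kcal/mol above the separated molecules, in electronic energy at ωB97M-V/def2-TZVP//B3LYP-D3(BJ)/def2-SVP in the gas phase. On the barrier, the blind forecast of 27.0 kcal/mol for the barrier in electronic energy above the separated molecules at ωB97M-V/def2-TZVP//B3LYP-D3(BJ)/def2-SVP in the gas phase was 4.4 kcal/mol too high.

A chemist reading this result will want to see how much the figure depends on the method. Keeping the structures of the saddle point and of the minima on both sides as B3LYP-D3(BJ)/def2-SVP gave them, the barrier in electronic energy above the separated molecules in the gas phase is 22.0 kcal/mol at B3LYP-D3(BJ)/def2-SVP, 20.8 kcal/mol at B3LYP-D3(BJ)/6-31G(d), 25.9 kcal/mol at B3LYP-D3(BJ)/def2-TZVP, 23.0 kcal/mol at ωB97X-D/def2-SVP and 22.6 kcal/mol at ωB97M-V/def2-TZVP. Going from B3LYP-D3(BJ)/def2-SVP to B3LYP-D3(BJ)/6-31G(d)//B3LYP-D3(BJ)/def2-SVP, in electronic energy in the gas phase, lowers the barrier, counted from the separated molecules, by 1.2 kcal/mol. Going from B3LYP-D3(BJ)/def2-SVP to B3LYP-D3(BJ)/def2-TZVP//B3LYP-D3(BJ)/def2-SVP, in electronic energy in the gas phase, raises the barrier, counted from the separated molecules, by 3.9 kcal/mol.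

That leaves the question of where the step leads. The path carries a reaction energy of 12.0 kcal/mol between the minima at the two ends of the path, in electronic energy at ωB97M-V/def2-TZVP//B3LYP-D3(BJ)/def2-SVP in the gas phase. The same path also has a reaction energy of 20.5 kcal/mol between the minima at the two ends of the path, in electronic energy at B3LYP-D3(BJ)/def2-SVP in the gas phase. The two sides, taken apart, show a reaction energy of 2.1 kcal/mol between the separate, relaxed molecules of the two sides, in electronic energy at ωB97M-V/def2-TZVP//B3LYP-D3(BJ)/def2-SVP in the gas phase. The blind forecast of -4.0 kcal/mol for the reaction energy in electronic energy between the separate, relaxed molecules of the two sides at ωB97M-V/def2-TZVP//B3LYP-D3(BJ)/def2-SVP in the gas phase was 6.1 kcal/mol too low.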